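What can be read from the drawings alone? The dipole `C=C[C:8]#[N+:7][O-:6]` carries a vinyl group on C8, which is triply bonded to the positively charged N7, and N7 bears the negatively charged O6. The alkene `[CH2:3]=[C:9](C)CC` has a methyl and an ethyl group on C9, while C3 is a bare methylene end. In the product `C=C[C:8]1=[N:7][O:6][CH2:3][C@:9]1(C)CC` the bonds C8-C9 and O6-C3 are new bonds. C8-N7 drops to a double bond and C9-C3 drops to a single bond. The product ring has five members, and C9 ends up with four carbon neighbours.

How high should the climb be? The forecaster reasoned that the vinyl group would narrow the frontier orbital gap of the dipole and make it somewhat more reactive than an alkyl analogue. It thought that the alkene, lacking any polar group, would offer no special help. The forecaster expected the quaternary centre growing at C9 to cost something, though the forming bond should still be long at the saddle point. For the reaction energy, the forecaster argued that trading two pi bonds for two sigma bonds should release a great deal of energy, and that the vinyl conjugation would persist in the product.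

Before any number can be weighed, its convention has to be known: what follows is electronic energy at ωB97M-V/def2-TZVP on geometries from B3LYP-D3(BJ)/def2-SVP in the gas phase wherever nothing else is named, with each barrier counted from the separated molecules. On that footing the saddle point stands at a barrier in electronic energy above the separated molecules at ωB97M-V/def2-TZVP//B3LYP-D3(BJ)/def2-SVP in the gas phase that comes to 18.5 kcal/mol. The blind forecast of 13.0 kcal/mol for the barrier in electronic energy above the separated molecules at ωB97M-V/def2-TZVP//B3LYP-D3(BJ)/def2-SVP in the gas phase came out 5.5 kcal/mol too low. Across the whole step the calculation gives a reaction energy in electronic energy between the separate, relaxed molecules of the two sides at ωB97M-V/def2-TZVP//B3LYP-D3(BJ)/def2-SVP in the gas phase that comes to -47.4 kcal/mol. As for that quantity, the blind forecast of -47.0 kcal/mol for the reaction energy in electronic energy between the separate, relaxed molecules of the two sides at ωB97M-V/def2-TZVP//B3LYP-D3(BJ)/def2-SVP in the gas phase came out 0.4 kcal/mol too high, which counts as a hit.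

Is this the only figure that may be called the barrier? What do the vibrations at rest add? Here going from electronic energy to electronic energy with zero-point energy at B3LYP-D3(BJ)/def2-SVP in the gas phase moves the barrier, counted from the separated molecules, by 0.9 kcal/mol, which counts as about the same. And thermal energy? For that, going from electronic energy to enthalpy at B3LYP-D3(BJ)/def2-SVP in the gas phase moves the barrier, counted from the separated molecules, by 0.4 kcal/mol, which counts as about the same. The free energy of activation is the difference in free energy between the saddle point and the starting molecules, the quantity that enters a rate expression. In that step, going from electronic energy to free energy (harmonic, 1 atm) at B3LYP-D3(BJ)/def2-SVP in the gas phase raises the barrier, counted from the separated molecules, by 13.2 kcal/mol. What if the softest vibrations are handled differently? Then going from electronic energy to free energy (low modes after Grimme, 1 atm) at B3LYP-D3(BJ)/def2-SVP in the gas phase raises the barrier, counted from the separated molecules, by 13.8 kcal/mol. Which standard state is meant still has to be asked, and with the harmonic treatment the other choice yields a barrier in free energy (harmonic, 1 M) above the separated molecules at ωB97M-V/def2-TZVP//B3LYP-D3(BJ)/def2-SVP in the gas phase that comes to 29.7 kcal/mol.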